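`C/[N:9]=[N+:4](\C)[N-:2]C(=O)C(F)(F)F.N#C[C:1](C#N)=[CH2:3]>>C[N:9]1[N:4](C)[N:2](C(=O)C(F)(F)F)[C:1](C#N)(C#N)[CH2:3]1`

`COC(=O)[N-:2]/[N+:4](C)=[N:9]/C.N#C[C:1](C#N)=[CH2:3]>>COC(=O)[N:2]1[N:4](C)[N:9](C)[CH2:3][C:1]1(C#N)C#N`

The two reactions shown share their class: either one, taken from left to right as drawn, is a 1,3-dipolar cycloaddition of an azimine to an alkene.

The two structures differ in one place: the group on N2 is trifluoroacetyl in the trifluoroacetyl member and methoxycarbonyl in the methoxycarbonyl member. The left-hand side of each reaction holds two separate molecules. One is the open-chain azimine, a chain of the three nitrogens N9, N4 and N2, with a double bond between N9 and N4, a formal positive charge on N4 and a formal negative charge on N2. The other is the alkene, with a double bond between C3 and C1, where C3 is a methylene end and C1 carries two cyano groups. The right-hand side of each reaction holds one molecule, built on a five-membered ring of N9, N4, N2, C1 and C3. That side has two bonds that the left-hand side lacks: N9-C3 forms and N2-C1 forms, and the ring closes. N9-N4 drops to a single bond, and C3-C1 drops to a single bond. The two formal charges are gone. The changed group is bonded through its carbonyl carbon directly to N2, an atom whose bonds change, on both sides: N2 is the end of the chain on the left and a ring atom bonded to C1 on the right. The part that distinguishes the members stands on that carbonyl carbon, two bonds from N2: a trifluoromethyl group in the trifluoroacetyl member, a methoxy group in the methoxycarbonyl member.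

The same structures, those optimised at B3LYP-D3(BJ)/def2-SVP, are used at both levels; what is compared throughout is the electronic reaction energy in the gas phase; both reaction energies are defined alike: the difference between the separate, relaxed molecules of the two sides, with the left-hand side subtracted; a difference of 1.0 kcal/mol or less is too close to call; above that, the lower reaction energy is the more negative or less positive one.

At B3LYP-D3(BJ)/def2-SVP the trifluoroacetyl member shows a reaction energy of -36.0 kcal/mol, the methoxycarbonyl member one of -38.3 kcal/mol; the two differ by 2.3 kcal/mol, with the methoxycarbonyl member the lower.

At ωB97M-V/def2-TZVP the reaction energy of the trifluoroacetyl member is -37.5 kcal/mol and that of the methoxycarbonyl member -41.2 kcal/mol, so that the methoxycarbonyl member lies 3.7 kcal/mol lower.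

The methoxycarbonyl member's reaction energy less the trifluoroacetyl member's equals the energy of an exchange on paper, in which the methoxycarbonyl member's reaction runs forwards and the trifluoroacetyl member's backwards.

The step from B3LYP-D3(BJ)/def2-SVP to ωB97M-V/def2-TZVP changes the reaction energy of the trifluoroacetyl member by -1.5 kcal/mol and that of the methoxycarbonyl member by -2.9 kcal/mol: the difference goes from -2.3 kcal/mol to -3.7 kcal/mol, a change of 1.4 kcal/mol.

For 289 pairs from 214 reactions of the class, signs aside, the median is 1.4 kcal/mol for a reaction energy's shift and 0.8 kcal/mol for a difference's change, and 1.4 kcal/mol bounds the change in eight pairs out of ten; 224 pairs can be ranked at B3LYP-D3(BJ)/def2-SVP, and at ωB97M-V/def2-TZVP the ranking is unchanged in 203, reversed in none and lost, as too close, in 21; this pair was itself counted.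

For one more pair from the class, no correction is applied: the difference at B3LYP-D3(BJ)/def2-SVP is taken over at ωB97M-V/def2-TZVP, and eight times out of ten that misses by 1.4 kcal/mol or less; the ranking is kept in 203 of 224 ranked pairs; single reaction energies are shifted more, but less than twice as much: 1.4 kcal/mol against 0.8 kcal/mol in the median; the 1.4 kcal/mol reflects how the differences scatter, not how accurate either level is.

This pair's own difference changes by 1.4 kcal/mol between the two settings, within the rule's 1.4 kcal/mol; at B3LYP-D3(BJ)/def2-SVP as at ωB97M-V/def2-TZVP, the lower reaction energy belongs to the methoxycarbonyl member.

How often such an estimate holds was counted on some computed cases of the class; for further cases it may hold less often.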